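The forecaster could see the drawn structures and the list of bonds that change, and it could see no number from any calculation. The reaction as drawn is `C=[C:1](C)[CH2:6][C:7](=O)[NH:5]O>>O=[C:7]=[CH2:6].C=[C:1](C)[NH:5]O`. C1 carries a methyl group and a methylene end and is joined to C6; C6 is joined to the carbonyl carbon C7, and C7 to N5, which bears the hydroxyl group. Across the step N5-C1 forms, C6-C1 breaks, N5-C7 breaks and C6-C7 rises to a double bond. The atoms N5, C1, C6 and C7 make up a ring of four atoms at the transition state.

The forecaster pictured nitrogen moving from C7 over to C1 with the two-carbon fragment leaving. It reasoned that a four-centre arrangement would be electronically unfavourable. It expected the nitrogen to have to bridge two carbons. The forecaster argued that the bond from N5 to C7, conjugated with the carbonyl, would have to be broken with no partner bond of equal strength forming early. The forecaster judged that the products would gain no strong stabilisation. It concluded that the barrier should come near the strength of a carbon-carbon single bond, less some compensation from the concerted shift. For the lengths it expected N5 to stand about equally between C1 and C7, with both distances stretched past normal single bonds. It also expected the transition state to lie about midway along the path.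

Now the calculation. The level is B3LYP-D3(BJ)/def2-SVP in the gas phase and the energies are given in electronic energy, unless something else is named; a barrier is counted from the minimum at the reactant end of the path. The step carries a reaction energy in electronic energy between the minima at the two ends of the path at B3LYP-D3(BJ)/def2-SVP in the gas phase that comes to 34.3 kcal/mol. Then comes the barrier itself. One method gives a barrier in electronic energy above the minimum at the reactant end of the path at M06-2X/def2-TZVP//B3LYP-D3(BJ)/def2-SVP in the gas phase that comes to 85.9 kcal/mol. Another gives a barrier in electronic energy above the minimum at the reactant end of the path at ωB97M-V/def2-TZVP//B3LYP-D3(BJ)/def2-SVP in the gas phase that comes to 85.6 kcal/mol. The method used for the geometries gives a barrier in electronic energy above the minimum at the reactant end of the path at B3LYP-D3(BJ)/def2-SVP in the gas phase that comes to 84.6 kcal/mol. The blind forecast of 58.0 kcal/mol for the barrier in electronic energy above the minimum at the reactant end of the path at B3LYP-D3(BJ)/def2-SVP in the gas phase came out 26.6 kcal/mol too low.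

On to the geometry, beginning with the new bond at nitrogen. The path ends with N5-C1 at 1.40 Å at the product end of the path and passes through N5-C1 at 1.59 Å at the transition state. The forecast of 1.95 Å for N5-C1 came out 0.36 Å too long. The bond that nitrogen gives up runs from N5-C7 at 1.38 Å at the reactant end of the path to N5-C7 at 1.58 Å at the transition state. For this distance, the forecast of 1.90 Å for N5-C7 came out 0.32 Å too long. In the carbon skeleton, the path starts at C6-C1 at 1.52 Å at the reactant end of the path and reaches C6-C1 at 2.01 Å at the transition state.

Bonding and charge come next. Bond orders are Wiberg bond orders in the IAO basis and charges are IAO charges. At the saddle point the two bonds to nitrogen show an N5-C1 bond order of 0.77 at the transition state and an N5-C7 bond order of 0.74. The carbon framework shows a C6-C1 bond order of 0.51 and a C6-C7 bond order of 1.20. Nitrogen carries -0.18 e on N5 at the reactant end of the path and 0.01 e on N5 at the transition state. The methylene carbon of the ketene end carries -0.30 e on C6 at the reactant end of the path and -0.43 e on C6 at the transition state.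

How far has each bond come at the saddle point? N5-C1 has made 69% of its change in bond order; C6-C1 has made 50% of its change in bond order; N5-C7 has made 38% of its change in bond order. On average the three forming and breaking bonds stand at 52% of their change in bond order, with a synchronicity of 0.84 at the transition state. The blind forecast that the transition state would be central holds: this is a central transition state.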